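I start where the forecaster started, with `[CH2:2]=[CH:3][CH2:9][S:4][C:5](=[CH2:6])c1ccccn1` on one side and `[CH2:9]=[CH:3][CH2:2][CH2:6][C:5](=[S:4])c1ccccn1` on the other. The forecaster thought at once of an allyl group wandering from sulfur to carbon. I check that against the drawing. S4 carries the allyl chain through C9. C5 carries the pyridyl ring and the methylene end C6. In the product C6 is joined to C2, and C9 is a free alkene end. I write the bonds down. C6-C2 forms. S4-C9 breaks. C5-S4 rises to a double bond. C9-C3 rises to a double bond. C6-C5 drops to a single bond. C3-C2 drops to a single bond. The atoms involved are S4, C5, C6, C2, C3 and C9. Good. I move on.

Now the forecaster's reasoning, step by step. The forecaster reasoned that a bond from carbon to sulfur is long and weak next to one from carbon to oxygen, so the breaking part should come cheaply. It reasoned that the pyridyl group on C5 would conjugate with the growing thiocarbonyl unit, and that this should bring the barrier below that of the unsubstituted parent. The forecaster argued that the breaking bond starts out long and that the new bond would have to reach across an open chair. Both partial bonds were therefore expected to be stretched, with the sulfur one expected to be the longer of the two. Making and breaking should run about evenly in the forecaster's view, so the saddle point was expected to lie midway between the two ends.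

I turn to the computed geometry. The reacting atoms form a ring of six atoms, a chair. I take the new bond as my starting point. The optimised saddle point has C6-C2 measuring 2.09 Å at the transition state, on the way to C6-C2 measuring 1.55 Å at the product end of the path. On that distance, the blind forecast of 2.35 Å for C6-C2 at the transition state is 0.26 Å longer than the calculated value. Next the bond to sulfur. It starts as S4-C9 measuring 1.85 Å at the reactant end of the path, and the saddle point shows S4-C9 measuring 2.28 Å at the transition state. The forecast of 2.50 Å for S4-C9 is 0.22 Å longer than the calculated value.

Lengths alone do not tell me how far each bond has come. I need bond orders. A word on what they mean: the bond orders are of Wiberg's kind, in the IAO basis and the charges are IAO charges, at B3LYP-D3(BJ)/def2-SVP. I find C6-C2 with a bond order of 0.44 at the transition state and S4-C9 with a bond order of 0.51. Set against the two ends of the path, C6-C2 has covered 46% of the way to its product bond order, and S4-C9 has covered 47% of the way to its product bond order. The four bonds of the frame come next. The sulfur side has C5-S4 with a bond order of 1.32 and C6-C5 with a bond order of 1.43. The allyl side has C9-C3 with a bond order of 1.42 and C3-C2 with a bond order of 1.45. For the changing bonds as a set the calculation reports a synchronicity of 0.99 at the transition state. I also note that along the path the bonds change in one stage. Where does the saddle point lie between the two ends? Here the blind forecast that the transition state would be central holds: the saddle point is central.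

A look at sulfur while I am here. The calculation assigns S4 with a charge of 0.10 e at the reactant end of the path, then S4 with a charge of -0.03 e at the transition state.

Only the energies remain. The convention comes before anything else: what follows is electronic energy at ωB97M-V/def2-TZVP on geometries from B3LYP-D3(BJ)/def2-SVP in the gas phase wherever nothing else is named, with each barrier counted from the minimum at the reactant end of the path. What lies at the far end of the path? The thioketone end comes with a reaction energy of -4.2 kcal/mol in electronic energy between the minima at the two ends of the path at ωB97M-V/def2-TZVP//B3LYP-D3(BJ)/def2-SVP in the gas phase. How does a surrounding medium act on the climb? For the polar case, going from the gas phase to the SMD (solvation model based on density) continuum model of acetonitrile at B3LYP-D3(BJ)/def2-SVP, in electronic energy, moves the barrier, counted from the reactant at its lowest located minimum, by 0.2 kcal/mol, which counts as about the same. Now the height itself. The chair costs a barrier of 22.2 kcal/mol in electronic energy above the minimum at the reactant end of the path at ωB97M-V/def2-TZVP//B3LYP-D3(BJ)/def2-SVP in the gas phase. As to that height, the blind forecast of 26.0 kcal/mol for the barrier in electronic energy above the minimum at the reactant end of the path at ωB97M-V/def2-TZVP//B3LYP-D3(BJ)/def2-SVP in the gas phase lies 3.8 kcal/mol over the calculated value.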